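The trifluoromethyl member: `O=[C:5]=[C:9](F)F.FC(F)(F)[C:2]#[CH:6]>>O=[C:5]1[C:9](F)(F)[C:2](C(F)(F)F)=[CH:6]1`. The chloro member: `O=[C:5]=[C:9](F)F.Cl[C:2]#[CH:6]>>O=[C:5]1[C:9](F)(F)[C:2](Cl)=[CH:6]1`. As drawn, from left to right, either reaction is a [2+2] cycloaddition of a ketene with an alkyne to a cyclobutenone.

Both reactions start from one ketene, difluoroketene, `O=[C:5]=[C:9](F)F`, in which C5 carries the oxygen and is double-bonded to C9, and C9 carries the two fluorines. Both alkynes also have the same reacting pair: C2 and C6 are joined by a triple bond, and C6 is the terminal carbon with its hydrogen. The bond changes are the same in the two members. C9-C2 forms and C5-C6 forms, joining the ketene to the alkyne at both of its carbons. No bond is drawn as breaking outright: C9-C5 drops to a single bond, and C6-C2 goes from triple to double. The one group that is changed stands on C2: the trifluoromethyl member has a trifluoromethyl group there, bonded through its carbon, and the chloro member has a chlorine atom. C2 gains a bond in the reaction, which places the varied group directly on a reacting atom. The trifluoromethyl member gives `O=[C:5]1[CH:6]=[C:2](C(F)(F)F)[C:9]1(F)F` and the chloro member gives `O=[C:5]1[CH:6]=[C:2](Cl)[C:9]1(F)F`. Each product is a cyclobutenone, with a ring of four carbons. The carbonyl carbon C5 sits in that ring between C6 and C9.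

The level and the medium stay the same throughout: B3LYP-D3(BJ)/def2-SVP, in the gas phase; either member's barrier starts from the separated molecules; no structure is optimised anew for the other kind of energy: geometries and harmonic frequencies are those of B3LYP-D3(BJ)/def2-SVP; which barrier is the lower is said only for gaps over 1.0 kcal/mol; the zero-point-corrected energy is the electronic energy plus the zero-point energy of the harmonic vibrations. The barriers in electronic energy are 8.3 kcal/mol for the trifluoromethyl member and 5.3 kcal/mol for the chloro member: the two lie 3.0 kcal/mol apart, and the chloro member has the lower barrier. In the zero-point-corrected energy the barrier is 8.5 kcal/mol for the trifluoromethyl member and 5.6 kcal/mol for the chloro member; between the two lies a gap of 2.9 kcal/mol, the chloro member being the lower. Going from electronic energy to the zero-point-corrected energy, the barrier of the trifluoromethyl member moves by +0.2 kcal/mol, that of the chloro member by +0.3 kcal/mol; taken as the chloro member's barrier less the trifluoromethyl member's, the gap is -3.0 kcal/mol in electronic energy and -2.9 kcal/mol in the zero-point-corrected energy, a move of 0.1 kcal/mol. Among 60 counted pairs that 53 reactions of the class form, barriers move by 0.4 kcal/mol in the median, gaps by 0.2 kcal/mol, each taken without its sign; in eight of ten pairs the gap moves by 0.4 kcal/mol at most; 50 of the pairs have a gap that is called in electronic energy: in the zero-point-corrected energy the order is kept in 47 of these, turned round in none and too close to call in 3; this pair is one of those counted. With a further pair of the class in view, carry the gap over from electronic energy to the zero-point-corrected energy unchanged and allow 0.4 kcal/mol, which covers eight cases of ten; against a gap's 0.2 kcal/mol, a barrier's own median move is 0.4 kcal/mol: twice as much or more; none of these numbers says how accurate the harmonic treatment is. Here the gap moves by 0.1 kcal/mol and so lies within the 0.4 kcal/mol that eight of ten keep; the order of the two holds, with the chloro member the lower in electronic energy as in the zero-point-corrected energy.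

How often such an estimate holds was counted on some computed cases of the class; for further cases it may hold less often.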